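I start with what is drawn. The diene is `C/[CH:4]=[CH:2]/[CH:8]=[CH2:7]`: a methyl group sits on C4, and the other end, C7, is a methylene end. The dienophile is `O=[N+]([O-])/[CH:3]=[CH:5]/C(F)(F)F`: C3 carries the nitro group and C5 carries the trifluoromethyl group.

I see a fork. One way pairs C7 with C5 and C4 with C3: `C/[CH:4]=[CH:2]/[CH:8]=[CH2:7].O=[N+]([O-])/[CH:3]=[CH:5]/C(F)(F)F>>C[C@@H:4]1[CH:2]=[CH:8][CH2:7][C@H:5](C(F)(F)F)[C@H:3]1[N+](=O)[O-]`. That is the ortho way. In its product the methyl-bearing carbon and the nitro-bearing carbon are neighbours. The other way pairs C7 with C3 and C4 with C5: `C/[CH:4]=[CH:2]/[CH:8]=[CH2:7].O=[N+]([O-])/[CH:3]=[CH:5]/C(F)(F)F>>C[C@@H:4]1[CH:2]=[CH:8][CH2:7][C@H:3]([N+](=O)[O-])[C@H:5]1C(F)(F)F`. That is the meta way. In its product the methyl-bearing carbon neighbours the carbon with the trifluoromethyl group. Two bonds form in each. In each, C3-C5 drops to a single bond, C2-C4 and C7-C8 drop to single bonds, and C8-C2 rises to a double bond. The reacting atoms form a ring of six atoms at the transition state. Each way comes as endo and as exo, named by the nitro group. That makes four paths: endo meta, exo ortho, endo ortho, exo meta.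

What would one expect from the structures alone? The forecaster reasoned that the methyl group would skew the diene's frontier density toward C7. It reasoned that the nitro group would put the largest acceptor density on the carbon opposite it, C5. The forecaster expected that pairing the two largest lobes would favour C7 on C5 and C4 on C3. The forecaster argued that the meta paths would pair the weaker lobes (a mistake, since they pair each weaker lobe with a larger one) and would force C4 onto the trifluoromethyl end. The forecaster thought that the endo paths would gain from contact of the nitro group with C2 and C8. It judged that this endo benefit would be smaller than the gap between ortho and meta. The forecaster expected that the barriers would rise from endo ortho through exo ortho and endo meta to exo meta.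

I take the energies now. Energies are given in electronic energy at ωB97M-V/def2-TZVP//B3LYP-D3(BJ)/def2-SVP in the gas phase and a barrier is counted from the separated molecules, unless something else is named. Turning to the four barriers, the blind forecast that the barriers would rise in the order the endo ortho path, the exo ortho path, the endo meta path and the exo meta path holds as far as the calculation tells them apart: in rising order of the barrier in electronic energy above the separated molecules at ωB97M-V/def2-TZVP//B3LYP-D3(BJ)/def2-SVP in the gas phase: the exo ortho path, 9.8 kcal/mol, and the endo ortho path, 9.9 kcal/mol, about the same; the exo meta path, 12.0 kcal/mol, and the endo meta path, 12.8 kcal/mol, about the same.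

Now I go inside the transition states. By bond order is meant the Wiberg bond order in the IAO basis, at B3LYP-D3(BJ)/def2-SVP. What kind of saddle point do I have? The transition state is early in all four paths.

I begin with the endo meta path. Its new bonds are C7-C3 and C4-C5. C7-C3 stands at 31% of its change in bond order at the transition state of the endo meta path, and C4-C5 stands at 33% of its change in bond order. At the transition state of the endo meta path, C4-C5 and C7-C3 are about equally far along. The two forming bonds have made 32% of their change in bond order on average at the transition state of the endo meta path.

Next I take the exo ortho path. Its new bonds are C7-C5 and C4-C3. C7-C5 stands at 41% of its change in bond order at the transition state of the exo ortho path, and C4-C3 stands at 20% of its change in bond order. At the transition state of the exo ortho path, C7-C5 is further along than C4-C3. The two forming bonds have made 30% of their change in bond order on average at the transition state of the exo ortho path.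

The endo ortho path makes the same two bonds. C7-C5 stands at 38% of its change in bond order at the transition state of the endo ortho path, and C4-C3 stands at 22% of its change in bond order. The two forming bonds have made 30% of their change in bond order on average.

The exo meta path makes the same two bonds as the endo meta path. C7-C3 stands at 29% of its change in bond order at the transition state of the exo meta path, and C4-C5 stands at 36% of its change in bond order. The two forming bonds have made 32% of their change in bond order on average.

How evenly do the two new bonds share the work on each path? In rising order of the synchronicity at the transition state: the exo ortho path, 0.66; the endo ortho path, 0.73; the exo meta path, 0.89; the endo meta path, 0.98.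

Back to the heights, pair by pair. The barrier in electronic energy above the separated molecules at ωB97M-V/def2-TZVP//B3LYP-D3(BJ)/def2-SVP in the gas phase of the endo ortho path and that of the exo ortho path lie 0.1 kcal/mol apart, which counts as about the same. Between these two, the exo ortho path and the endo ortho path lie too close to name a winner. Now the meta paths. The barrier in electronic energy above the separated molecules at ωB97M-V/def2-TZVP//B3LYP-D3(BJ)/def2-SVP in the gas phase of the exo meta path lies 2.2 kcal/mol above that of the exo ortho path. The barrier in electronic energy above the separated molecules at ωB97M-V/def2-TZVP//B3LYP-D3(BJ)/def2-SVP in the gas phase of the endo meta path lies 3.0 kcal/mol above that of the exo ortho path. Across all four paths I find a range of 3.0 kcal/mol between the lowest and the highest value of the barrier in electronic energy above the separated molecules at ωB97M-V/def2-TZVP//B3LYP-D3(BJ)/def2-SVP in the gas phase in the series.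

What about the products? In rising order of the reaction energy in electronic energy between the separate, relaxed molecules of the two sides at ωB97M-V/def2-TZVP//B3LYP-D3(BJ)/def2-SVP in the gas phase: the exo ortho path, -54.0 kcal/mol; the endo meta path, -52.4 kcal/mol, and the endo ortho path, -51.6 kcal/mol, and the exo meta path, -51.4 kcal/mol, about the same.

I end with the same paths at the geometry's own level. The exo ortho path shows a 1.1 kcal/mol barrier in electronic energy above the separated molecules at B3LYP-D3(BJ)/def2-SVP in the gas phase on the exo ortho path, and the endo ortho path shows a 2.0 kcal/mol barrier in electronic energy above the separated molecules at B3LYP-D3(BJ)/def2-SVP in the gas phase on the endo ortho path. The exo meta path shows a 4.4 kcal/mol barrier in electronic energy above the separated molecules at B3LYP-D3(BJ)/def2-SVP in the gas phase on the exo meta path, and the endo meta path shows a 4.8 kcal/mol barrier in electronic energy above the separated molecules at B3LYP-D3(BJ)/def2-SVP in the gas phase on the endo meta path.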